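`C[C@@H:2](c1ccc([N+](=O)[O-])cc1)[CH2:1][O:3][CH:9]=[O:7]>>C[C:2](c1ccc([N+](=O)[O-])cc1)=[CH2:1].[O:3]=[CH:9][OH:7]`

`C[C@H:2](F)[CH2:1][O:3][CH:9]=[O:7]>>C[C:2](F)=[CH2:1].[O:3]=[CH:9][OH:7]`

The two reactions shown share their class: either one, taken from left to right as drawn, is an ester pyrolysis (syn elimination of an acid from a carboxylic or carbonic ester).

The 4-nitrophenyl member and the fluoro member share one reacting skeleton and one product. The left-hand side of each holds a single molecule, a formate ester: O3 joins the methylene carbon C1 to the formyl carbon C9, which carries the doubly bonded O7, and C1 is bonded to C2, which bears H2 and a methyl group. The right-hand side of each holds two molecules, an alkene and formic acid. In formic acid, C9 carries O3 as its doubly bonded oxygen and O7 as a hydroxyl oxygen bearing the former H2. The alkene has C1 as its methylene end and C2 as its other alkene carbon, which keeps the methyl group. In both reactions, the H2-O7 bond forms, and two bonds break: H2-C2 and C1-O3. C2-C1 rises to a double bond, O3-C9 rises to a double bond, and C9-O7 drops to a single bond. The one changed group is the group on C2: a 4-nitrophenyl ring in the 4-nitrophenyl member and a fluorine atom in the fluoro member. On both sides of each reaction, that group stands directly on C2, an atom whose bonds change, and next to C1. The nitro group of the 4-nitrophenyl member lies further off, at the ring position opposite the ring carbon bonded to C2.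

Lower means further towards the negative; at 1.0 kcal/mol or less apart, two reaction energies are too close to call; a reaction energy is, for both members, the difference between the separate, relaxed molecules of the two sides, left-hand side subtracted from right-hand side; at neither level is a structure relaxed again: reactants and products stand as optimised at B3LYP-D3(BJ)/def2-SVP; what is compared throughout is the electronic reaction energy in the gas phase.

The reaction energies at B3LYP/def2-SVP are 11.4 kcal/mol (the 4-nitrophenyl member) and 12.6 kcal/mol (the fluoro member): a difference of 1.2 kcal/mol, and the 4-nitrophenyl member lies lower.

At B3LYP-D3(BJ)/def2-SVP the 4-nitrophenyl member shows a reaction energy of 16.4 kcal/mol, the fluoro member one of 16.0 kcal/mol: a difference of 0.4 kcal/mol, too close to call.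

On paper, the fluoro member's reaction forwards and the 4-nitrophenyl member's backwards add up to an exchange, whose energy is the fluoro member's reaction energy less the 4-nitrophenyl member's.

From B3LYP/def2-SVP to B3LYP-D3(BJ)/def2-SVP, +5.0 kcal/mol is the shift of the 4-nitrophenyl member's reaction energy and +3.4 kcal/mol that of the fluoro member's; the difference was +1.2 kcal/mol and becomes -0.4 kcal/mol: a change of 1.6 kcal/mol.

The count for this class covers 204 pairs built from 220 reactions: one reaction energy shifts by 4.7 kcal/mol and a pair's difference by 0.4 kcal/mol (median sizes); in eight pairs out of ten the difference changes by 1.3 kcal/mol at most; 129 pairs can be ranked at B3LYP/def2-SVP, and at B3LYP-D3(BJ)/def2-SVP the ranking is unchanged in 117, reversed in none and lost, as too close, in 12; this pair is one of the pairs counted for the class.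

Looking ahead to the next pair of this class, take the difference as it stands at B3LYP/def2-SVP and use that value at B3LYP-D3(BJ)/def2-SVP: eight pairs out of ten stay within 1.3 kcal/mol; in 117 of the 129 ranked pairs the lower member stays the same; a difference changes by 0.4 kcal/mol in the median, a reaction energy on its own shifts by 4.7 kcal/mol: at least twice as much; what is measured is the change of level, not the error of either level.

This pair: a change of 1.6 kcal/mol in the difference, outside the 1.3 kcal/mol that covers eight pairs in ten; and a ranking is possible at B3LYP/def2-SVP (the 4-nitrophenyl member lower) but not at B3LYP-D3(BJ)/def2-SVP.

How often such an estimate holds was counted on some computed cases of the class; for further cases it may hold less often.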